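Student: How high is the barrier for moving a methyl group from carbon to nitrogen in this amino nitrile, and what does the saddle point look like?

Let us begin with what a forecaster could see, and what not. Visible were the two drawn structures, the list of bonds that change, and the method to be used. Hidden was every number of the calculation. The reactant is `C[C:6](C#N)([NH2:5])[CH3:4]`. In it C6 carries four groups: a methyl group without a label, the cyano group, the amino nitrogen N5 and the methyl carbon C4. The product is `C[C-:6](C#N)[NH2+:5][CH3:4]`. There C4 sits on N5, which now has a formal positive charge, and C6 has a formal negative charge. Between the two drawings C6-C4 breaks and C4-N5 forms. C6 and N5 are bonded to each other in both drawings, so the three reacting atoms make a ring of three at the transition state.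

Now the forecast. The forecaster reasoned that the product, with its separated charges, would lie high above the reactant. It reasoned that the barrier would have to exceed that gap, and that the return from the product would cost something as well. The forecaster argued that a strong carbon-carbon bond should be essentially broken at the top, with only partial repayment expected from the new bond to nitrogen. The forecaster thought that the amino and cyano groups would stabilise whatever character develops at C6, and that this would keep the barrier under the cost of plain bond cleavage. On geometry, the forecaster reasoned that a step so costly in energy should have a transition state like the product, so it expected a late one. C6-C4 should then be stretched a great deal. C4-N5 was expected to be further on but still long, because the forecaster pictured the small ring as limiting how distant the methyl group could be from either atom.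

Bond orders (Wiberg, IAO basis) and IAO charges are ours, at B3LYP-D3(BJ)/def2-SVP on the geometries of the data set of Grambow, Pattanaik and Green, as is any energy named at that level. The saddle point and the energies at B97-D3/def2-mSVP are that set's own: electronic energies in the gas phase, each side as the set optimised it. The set checked that the motion of the imaginary mode fits the bonds that change, and it reports no path followed down from the saddle point.

Take the geometry before the energies. The optimised reactant has C6-C4 measuring 1.54 Å in the reactant. The same pair of atoms appears at the saddle point as C6-C4 measuring 2.19 Å at the transition state. For this breaking bond, the forecast of 2.40 Å for C6-C4 was 0.21 Å too long. The other side of the ring is the new bond to nitrogen. The saddle point shows C4-N5 measuring 1.94 Å, to be set beside C4-N5 measuring 1.50 Å in the product. On that distance: the blind forecast of 2.00 Å for C4-N5 at the transition state was 0.06 Å too long, which counts as a hit. The structure is a true saddle point with a single imaginary frequency of 789i cm-1.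

Lengths are one measure; bond orders are another. The analysis finds C6-C4 with a bond order of 0.37 at the transition state and C4-N5 with a bond order of 0.48. Expressed as shares of each bond's change between the two drawings, C6-C4 has made 63% of its change in bond order, and C4-N5 has made 49% of its change in bond order. As one figure for both, the two forming and breaking bonds have made 56% of their change in bond order on average. Where the saddle point stands between the two sides: the blind forecast that the transition state would be late does not hold: the saddle point is central.

The charges can be set side by side for the same atoms. C6 goes with a charge of 0.13 e on C6 in the reactant and a charge of -0.14 e on C6 at the transition state. For the methyl carbon the analysis has a charge of -0.38 e on C4 in the reactant and a charge of -0.22 e on C4 at the transition state. Nitrogen carries a charge of -0.53 e on N5 in the reactant and a charge of -0.38 e on N5 at the transition state.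

Finally the energies, which answer your question about height. For the step as drawn, the calculation yields a reaction energy that comes to 49.3 kcal/mol. For the way back there is a reverse barrier above the product that comes to 47.5 kcal/mol. The forward climb comes out as a barrier of 96.8 kcal/mol above the reactant. The blind forecast of 95.0 kcal/mol for the barrier was 1.8 kcal/mol too low, which counts as a hit.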